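`C/[CH:7]=[CH:2]/[CH:1]=[CH2:5].C[N:6]=[O:4]>>C[C@H:7]1[CH:2]=[CH:1][CH2:5][N:6](C)[O:4]1`

`[CH2:5]=[CH:1][CH:2]=[CH2:7].C[N:6]=[O:4]>>C[N:6]1[CH2:5][CH:1]=[CH:2][CH2:7][O:4]1`

Read from left to right, both reactions drawn here are of one class: each is a hetero-Diels-Alder reaction of a diene with a heterodienophile.

The methyl member and the hydrogen member share one partner, nitrosomethane, in which N6 carries a methyl group and is double-bonded to O4. The other partner in each is a diene: a chain of four carbons, C5, C1, C2 and C7, with double bonds at C5-C1 and C2-C7. The bond changes are the same on both sides. Two new bonds form, C5-N6 and C7-O4, and no bond breaks outright. C5-C1 drops to a single bond, C2-C7 drops to a single bond, N6-O4 drops to a single bond, and C1-C2 rises to a double bond. The one change in the drawing sits right on C7, a reacting atom that takes on the new bond to O4: the methyl member has a methyl group there, the hydrogen member a hydrogen. Each product is a six-membered ring of O4, N6, C5, C1, C2 and C7, with a methyl group on N6. In the methyl member's product, C7 keeps its methyl group and is a stereocentre as drawn.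

No structure is optimised anew in the solvent model: the geometries are the gas-phase ones; a barrier means, for both members, the height above the separated molecules; the barriers are given in electronic energy, all of them at B3LYP-D3(BJ)/def2-SVP; gaps of 1.0 kcal/mol or less are left uncalled. The members are compared by their exo transition states, and the endo ones are left out.

The barriers in the gas phase are 10.4 kcal/mol for the methyl member and 11.6 kcal/mol for the hydrogen member: the methyl member has the lower barrier, by 1.2 kcal/mol.

For the methyl member the barrier in a conductor-like polarizable continuum model of toluene is 10.5 kcal/mol, for the hydrogen member it is 11.7 kcal/mol; the methyl member's is the lower by 1.2 kcal/mol.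

The change from the gas phase to the conductor-like model of toluene moves the methyl member's barrier by +0.1 kcal/mol and the hydrogen member's by +0.1 kcal/mol; the gap, the hydrogen member's barrier less the methyl member's, stays at +1.2 kcal/mol: unchanged to the tenth.

Taking the counted pairs of the class together, 507 pairs of 515 reactions, a gap moves by 0.3 kcal/mol in the median where a barrier moves by 0.5 kcal/mol (sizes alone), and by 0.7 kcal/mol or less in eight pairs of ten; of the 355 pairs whose gap is called in the gas phase, the order in the conductor-like model of toluene is the same in 337, the reverse in none and too close to call in 18; this pair is one of those counted.

As for a further pair of this class, the estimate of the gap in the conductor-like model of toluene is the gap in the gas phase, to within 0.7 kcal/mol in eight cases of ten; a single barrier moves further, though by less than twice as much: 0.5 kcal/mol in the median against 0.3 kcal/mol; what is counted is what the change of medium does to a pair's gap, not the error of the continuum model.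

This pair's gap moves by 0.0 kcal/mol, within the allowance of 0.7 kcal/mol; and the order stands: the lower barrier is the methyl member's in the gas phase and in the conductor-like model of toluene.

How often such an estimate holds was counted on some computed cases of the class; for further cases it may hold less often.

The gas-phase barriers are better taken from ωB97M-V/def2-TZVP, which on the same geometries gives 20.3 kcal/mol for the methyl member and 21.9 kcal/mol for the hydrogen member.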